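`CC(C)[C:4](C)=[C:3]=O.FC(F)C[CH:5]=[O:9]>>CC(C)[C@:4]1(C)[C:3](=O)[O:9][C@H:5]1CC(F)F`

`CO[C:4](C)=[C:3]=O.FC(F)C[CH:5]=[O:9]>>CO[C@@:4]1(C)[C:3](=O)[O:9][C@@H:5]1CC(F)F`

Taken from left to right as drawn, the one reaction is a [2+2] cycloaddition of a ketene with a carbonyl compound to a beta-lactone and so is the other.

One change between the two: C4 carries an isopropyl group in the isopropyl member and a methoxy group in the methoxy member. Left-hand side, both members: two molecules. One is the ketene, with C4 doubly bonded to C3 and C3 doubly bonded to its oxygen; C4 also bears a methyl group and the varied group. The other is the same aldehyde in both, with C5 doubly bonded to O9, and C5 bearing a hydrogen and a difluoroethyl group. Right-hand side: one molecule, built on a four-membered ring. The ring runs C3, C4, C5, O9 and back to C3. New on the right are the C4-C5 bond and the C3-O9 bond; those two bonds form. C4-C3 drops to a single bond, and C5-O9 drops to a single bond. As drawn, no bond breaks outright. The varied group sits directly on C4, one of the atoms whose bonds change, on both sides: on the left on the ketene carbon at the end of the double bond to C3, on the right on the ring carbon bonded to C3 and C5. It is attached through its central carbon in the isopropyl member and through its oxygen in the methoxy member.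

Lower means more negative or less positive, and a lower member is named only where the two differ by more than 1.0 kcal/mol; one definition serves both members: right-hand side less left-hand side, taken between the separate, relaxed molecules of the two sides; the four numbers rest on the structures optimised in the gas phase; the four reaction energies are electronic energies, computed at B3LYP-D3(BJ)/def2-SVP.

In the gas phase, -36.8 kcal/mol is computed as the reaction energy of the isopropyl member, -43.4 kcal/mol as that of the methoxy member: the methoxy member is lower in reaction energy by 6.6 kcal/mol.

For the reaction energy in a conductor-like polarizable continuum model of acetonitrile the calculation returns -36.6 kcal/mol for the isopropyl member and -42.9 kcal/mol for the methoxy member, so that the methoxy member lies 6.3 kcal/mol lower.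

On paper, the methoxy member's reaction forwards and the isopropyl member's backwards add up to an exchange, whose energy is the methoxy member's reaction energy less the isopropyl member's.

The step from the gas phase to the conductor-like model of acetonitrile changes the reaction energy of the isopropyl member by +0.2 kcal/mol and that of the methoxy member by +0.5 kcal/mol; the difference between the two changes by 0.3 kcal/mol, from -6.6 kcal/mol to -6.3 kcal/mol.

For this class the count runs over 461 pairs, which draw on 357 reactions: a pair's difference changes by a median of 0.3 kcal/mol, against 0.5 kcal/mol for a reaction energy alone, both as sizes; in eight pairs out of ten the change is 0.8 kcal/mol or less; a lower member is named in the gas phase in 393 pairs; in the conductor-like model of acetonitrile that member stays lower in 383, gives way in none, and the call is too close in 10; this pair is part of that count.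

Looking ahead to the next pair of this class, the difference in the gas phase is kept as the estimate in the conductor-like model of acetonitrile, with 0.8 kcal/mol either way covering eight cases out of ten; the lower member stays the lower in 383 of 393 pairs that can be ranked; one reaction energy alone shifts by 0.5 kcal/mol in the median, more than the 0.3 kcal/mol of a difference but short of double; the 0.8 kcal/mol reflects how the differences scatter, not how accurate the continuum model is.

This pair: a change of 0.3 kcal/mol in the difference, within the 0.8 kcal/mol that covers eight pairs in ten; in the gas phase as in the conductor-like model of acetonitrile, the lower reaction energy belongs to the methoxy member.

How often such an estimate holds was counted on some computed cases of the class; for further cases it may hold less often.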